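I start with the drawing: `COC(OC)c1cc(C)[n:1][c:5]([N:9]=[N+:8]=[N-:3])c1>>COC(OC)c1cc(C)[n:1]2[c:5](c1)[n:9][n:8][n:3]2`. C5 carries the azide through N9, and the chain runs on to N8 and ends at N3. N1 is the ring nitrogen bonded to C5. The other ring neighbour of N1 bears a methyl group. The dimethyl acetal group sits on the ring carbon across from N1, so it touches neither reacting atom.

The step drawn here, read from left to right, is an azide-tetrazole ring closure.

I commit to the bond change: N1-N3 forms. The product then has a five-membered ring sharing an edge with the six-membered ring.

What should this cost? The forecaster reasoned that N3 and N1 would need only to swing toward each other. It expected the main price to be the bending of the azide and a partial loss of its conjugation. The forecaster thought the methyl group should make N1 more nucleophilic and trim the barrier slightly. And the energy of the closure? The forecaster reasoned that the new ring should bring a stabilising gain. It expected the old ring to give up some of its own character, and a positively polarized bridgehead nitrogen should offset part of the gain. That should leave the closure releasing energy on balance.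

Now I want a number. Unless something else is named, barriers are counted from the reactant at its lowest located minimum and given in electronic energy, in the gas phase, at ωB97M-V/def2-TZVP//B3LYP-D3(BJ)/def2-SVP. The calculation gives a barrier that comes to 19.6 kcal/mol in electronic energy above the reactant at its lowest located minimum at ωB97M-V/def2-TZVP//B3LYP-D3(BJ)/def2-SVP in the gas phase. The blind forecast of 21.0 kcal/mol for the barrier in electronic energy above the reactant at its lowest located minimum at ωB97M-V/def2-TZVP//B3LYP-D3(BJ)/def2-SVP in the gas phase was 1.4 kcal/mol too high, which counts as a hit.

Where does the count start? One molecule goes in, and the path itself has a minimum at its reactant end. That minimum is a starting point of its own. From it I read a barrier that comes to 19.6 kcal/mol in electronic energy above the minimum at the reactant end of the path at ωB97M-V/def2-TZVP//B3LYP-D3(BJ)/def2-SVP in the gas phase.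

Next comes the level of theory. Keeping the structures of the saddle point and of the minima on both sides as B3LYP-D3(BJ)/def2-SVP gave them, the barrier in electronic energy above the reactant at its lowest located minimum in the gas phase is 19.7 kcal/mol at B3LYP-D3(BJ)/def2-SVP, 19.8 kcal/mol at B3LYP-D3(BJ)/def2-TZVP, 19.4 kcal/mol at PBE0-D3(BJ)/def2-TZVP and 19.6 kcal/mol at ωB97M-V/def2-TZVP. I check the shifts one at a time against the level of the geometry. Going from B3LYP-D3(BJ)/def2-SVP to B3LYP-D3(BJ)/def2-TZVP//B3LYP-D3(BJ)/def2-SVP, in electronic energy in the gas phase, moves the barrier, counted from the reactant at its lowest located minimum, by 0.1 kcal/mol: the two values count as about the same. Now the second comparison. Going from B3LYP-D3(BJ)/def2-SVP to PBE0-D3(BJ)/def2-TZVP//B3LYP-D3(BJ)/def2-SVP, in electronic energy in the gas phase, moves the barrier, counted from the reactant at its lowest located minimum, by 0.3 kcal/mol: the two values count as about the same.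

One last set of shifts remains. At B3LYP-D3(BJ)/def2-SVP, in electronic energy, a conductor-like polarizable continuum model of acetonitrile in place of the gas phase lowers the barrier, counted from the reactant at its lowest located minimum, by 1.3 kcal/mol. I go on to the next model. At B3LYP-D3(BJ)/def2-SVP, in electronic energy, the SMD (solvation model based on density) continuum model of acetonitrile in place of the gas phase lowers the barrier, counted from the reactant at its lowest located minimum, by 2.1 kcal/mol. Now the other solvent. At B3LYP-D3(BJ)/def2-SVP, in electronic energy, a conductor-like polarizable continuum model of toluene in place of the gas phase moves the barrier, counted from the reactant at its lowest located minimum, by 0.7 kcal/mol: the two values count as about the same. One more model remains. At B3LYP-D3(BJ)/def2-SVP, in electronic energy, the SMD (solvation model based on density) continuum model of toluene in place of the gas phase lowers the barrier, counted from the reactant at its lowest located minimum, by 1.4 kcal/mol.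

Where does the step lead? The product stands at the other end.

I find a reaction energy that comes to -0.9 kcal/mol in electronic energy between the minima at the two ends of the path at B3LYP-D3(BJ)/def2-SVP in the gas phase. I also find a reaction energy that comes to -5.9 kcal/mol in electronic energy between the minima at the two ends of the path at ωB97M-V/def2-TZVP//B3LYP-D3(BJ)/def2-SVP in the gas phase. I then take a reaction energy that comes to -5.9 kcal/mol in electronic energy between the reactant and the product, each at its lowest located minimum at ωB97M-V/def2-TZVP//B3LYP-D3(BJ)/def2-SVP in the gas phase. The blind forecast of -5.0 kcal/mol for the reaction energy in electronic energy between the reactant and the product, each at its lowest located minimum at ωB97M-V/def2-TZVP//B3LYP-D3(BJ)/def2-SVP in the gas phase was 0.9 kcal/mol too high, which counts as a hit.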